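In `C[C:7](C)=[O+:1][O-:9].CC[SH:4]>>CC[S:4][C:7](C)(C)[O:1][OH:9]`, which of the bonds C7-S4, O9-H4 and S4-H4 have to be made, and which have to be broken?

The step drawn here, read from left to right, is an addition of the S-H bond of a single thiol molecule across a carbonyl oxide, computed in the gas phase.

Two bonds have to be made, C7-S4 and O9-H4, and one has to be broken, S4-H4. The left side holds two molecules. In the carbonyl oxide `C[C:7](C)=[O+:1][O-:9]`, C7 carries two methyl groups and is double-bonded to O1. O1 bears the formal positive charge and is bonded to O9, which bears the formal negative charge. In the thiol `CC[SH:4]`, S4 carries an ethyl group and H4. The right side holds one molecule, `CC[S:4][C:7](C)(C)[O:1][OH:9]`. H4 passes from S4 to O9, which ends the chain of C7, O1 and O9 as a hydroperoxide group. C7-O1 drops to a single bond, and neither oxygen bears a formal charge. C7 carries S4, O1 and the two methyl groups.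

Reaction energies are differences between the separate, relaxed molecules of the two sides; electronic energies in the gas phase are used throughout; one set of geometries, optimised at B3LYP-D3(BJ)/def2-SVP, serves both levels.

From B3LYP/def2-SVP to B3LYP-D3(BJ)/def2-SVP this step's reaction energy goes from -33.7 kcal/mol to -41.2 kcal/mol: a shift of -7.5 kcal/mol.

Within the class, over 92 counted steps, the same change of level shifts the reaction energy by -8.5 kcal/mol in the median, by -9.9 kcal/mol to -7.4 kcal/mol in eight of ten; among those counted, this step lies inside that span.

As to a further step of the class, take 8.5 kcal/mol off the value at B3LYP/def2-SVP, and the result estimates that step's reaction energy at B3LYP-D3(BJ)/def2-SVP; 1.4 kcal/mol is the margin, that span's farthest reach from its median; such a margin covers the move from one level to the other and says nothing of the error left at the second.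

This step by the rule: -33.7 kcal/mol less 8.5 kcal/mol comes to -42.2 kcal/mol; the calculation at B3LYP-D3(BJ)/def2-SVP has -41.2 kcal/mol; the difference, 1.0 kcal/mol, is inside the margin; the rule aside, 7.5 kcal/mol separates the value at B3LYP/def2-SVP from the value at B3LYP-D3(BJ)/def2-SVP.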